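The first drawing, `N#Cc1c[c:7]([F:2])[c:6](-[c:1]2[c:3]3cccc(-c4ccc(F)cc4F)n3cc[c:5]2=[O:4])[c:8](F)c1`, is molecule A. Start at its nitrile group, which sits on a benzene ring; the ring carbon opposite that group, C6, is bonded to C1 of a pair of fused rings sharing a nitrogen, and the far ring of this pair carries a difluorophenyl group. The second drawing, `Cc1c2c([c:12](Cl)[c:9](-[c:14]3[cH:11]c(F)cc4cc[nH:15][c:16]43)[cH:13]1)[C@@H](C)CC(C)(C)N2`, is molecule B. Start at its non-aromatic ring, which holds an amine nitrogen and three methyl groups; this ring is fused to a benzene ring with a further methyl group, and C9 of that benzene ring is bonded to C14 of a fluorinated indole. OrbMol v2, a neural network potential, gave the geometries and energies. Both moving parts are single bonds between ring carbons, each joining a benzene ring to a fused ring system. The step, each time, is a biaryl-type turn through the plane. The atoms flanking each axis are where the drawings part ways. Around C6-C1 of molecule A, C8 bears a fluorine, C7 bears a fluorine, C5 bears a carbonyl oxygen and C3 belongs to a fused ring. Next to the axis of molecule B, C12 bears a chlorine, C13 bears a hydrogen, C16 belongs to a fused ring and C11 bears a hydrogen. A turn through the plane carries each flanking atom past one on the other ring, and this pairing tells which contacts to read. At the saddle point C7 of molecule A faces C5 and C8 faces C3. The angle between the two ring planes of molecule A reads 9° at the saddle point, against about 65° before the turn and about 65° after the turn. At the saddle point, where C7 of molecule A meets C5, F2···O4 is down to 2.46 Å. Energies come next. The scale is gas-phase electronic energy, and a barrier counts from the starting form. The calculation gives a 28.5 kcal/mol barrier for molecule A. One starting conformer of each molecule was followed. End minus start of molecule A is 0.1 kcal/mol, too little to call one the lower. The same reading goes to the second axis. At the saddle point C16 of molecule B faces C13 and C11 faces C12. At the saddle point the twist about C14-C9 of molecule B comes to 5°; it is about 65° before the turn and about 65° after the turn. On the edge where C16 of molecule B faces C13, the closest contact at the saddle point is H15···H13 at 1.59 Å. The path contains a climb of 16.8 kcal/mol to the saddle point for molecule B. The potential learned to reproduce ωB97M-V/def2-TZVPD energies and forces. End minus start of molecule B is 0.2 kcal/mol, too little to call one the lower. One saddle point was located for each molecule, and no further one was sought. Set side by side, the two saddle points give the comparison. Molecule A has the higher barrier, 11.7 kcal/mol above that of molecule B. The nitrile and difluorophenyl groups of the first drawing sit on remote atoms of the frame, as do the non-aromatic ring and methyl groups of the second. The molecules differ far from the axis too, and the barriers include those differences.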